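How high is the barrier of this step, and how much does that number depend on the level of theory?

Let us begin with the ring of atoms in which the bonds change, and with the step itself: `O=S(=O)(c1ccccc1)/[CH:8]=[CH:6]/[CH:4]=[CH2:7].N#C[C:5]#[CH:9]>>N#C[C:5]1=[CH:9][CH2:7][CH:4]=[CH:6][C@H:8]1S(=O)(=O)c1ccccc1`. At the saddle point the reacting atoms C7, C4, C6, C8, C5 and C9 form a ring of six atoms. Read the two molecules on the left. C7 is the methylene end of the chain, and C8 is the carbon at its other end, which carries the sulfonyl group with its phenyl ring. In the second molecule, C9 is the alkyne carbon that bears hydrogen, and C5 is the alkyne carbon that bears the cyano group. Two bonds form: C7-C9 closes at one side of the ring and C8-C5 at the other. Along the chain, C4-C6 rises to a double bond. C7-C4 drops to a single bond, and so does C6-C8. C9-C5 is a triple bond on the left and is drawn as a double bond on the right.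

The step drawn here, read from left to right, is a Diels-Alder reaction with an alkyne as the dienophile.

The saddle point and the minima on both sides were optimised at B3LYP-D3(BJ)/def2-SVP. The levels M06-2X/def2-TZVP and ωB97X-D/def2-TZVP are single points on those geometries. Two questions are open. Which way does the barrier shift on going to the first of these single-point levels, and by how much? And what happens on going to the second?

Unless something else is named, an energy here is an electronic energy at B3LYP-D3(BJ)/def2-SVP in the gas phase and a barrier is counted from the separated molecules. In electronic energy in the gas phase, the change from B3LYP-D3(BJ)/def2-SVP to M06-2X/def2-TZVP//B3LYP-D3(BJ)/def2-SVP raises the barrier, counted from the separated molecules, by 8.4 kcal/mol. For the second single-point level, in electronic energy in the gas phase, the change from B3LYP-D3(BJ)/def2-SVP to ωB97X-D/def2-TZVP//B3LYP-D3(BJ)/def2-SVP raises the barrier, counted from the separated molecules, by 8.8 kcal/mol.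

With the shifts in hand, we can write down the barriers themselves: keeping the structures of the saddle point and of the minima on both sides as B3LYP-D3(BJ)/def2-SVP gave them, the barrier in electronic energy above the separated molecules in the gas phase is 14.9 kcal/mol at B3LYP-D3(BJ)/def2-SVP, 23.3 kcal/mol at M06-2X/def2-TZVP and 23.7 kcal/mol at ωB97X-D/def2-TZVP.

Now the two ends of the step. Starting from the level of the geometries, the step has a reaction energy of -72.3 kcal/mol between the separate, relaxed molecules of the two sides, in electronic energy at B3LYP-D3(BJ)/def2-SVP in the gas phase. Next comes a reaction energy of -66.0 kcal/mol between the separate, relaxed molecules of the two sides, in electronic energy at M06-2X/def2-TZVP//B3LYP-D3(BJ)/def2-SVP in the gas phase. Then comes a reaction energy of -68.9 kcal/mol between the separate, relaxed molecules of the two sides, in electronic energy at ωB97X-D/def2-TZVP//B3LYP-D3(BJ)/def2-SVP in the gas phase.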